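Study note on one step, for later. The forecaster could see the structures, the bonds that change, the level and the medium. It could see no number from the calculation: no energy, no distance, no charge. The reaction as drawn is `C1C[C:5](=[CH2:4])[C:7]1=[CH2:3].Clc1ccccc1[CH:6]=[O:8]>>Clc1ccccc1[C@@H:6]1[CH2:3][C:7]2=[C:5](CC2)[CH2:4][O:8]1`.

The step drawn here, read from left to right, is a hetero-Diels-Alder reaction of a diene with a heterodienophile.

Partner A is `[CH2:3]=[C:7]1CC[C:5]1=[CH2:4]`, which bears C3, C4, C5 and C7, and partner B is `[O:8]=[CH:6]c1ccccc1Cl`, which bears C6 and O8.

First, what the drawing alone gives. C3 and C4 are the two methylene ends of partner A. C3 sits on C7 and C4 sits on C5, and the ring carbons C5 and C7 are bonded to each other inside a four-membered ring. In partner B, C6 is the aldehyde carbon, doubly bonded to O8, and it sits on a benzene ring whose chlorine stands on the neighbouring ring carbon. Two bonds form: C3-C6 and C4-O8. C7-C5 rises to a double bond. C3-C7 drops to a single bond, C5-C4 drops to a single bond, and C6-O8 drops to a single bond. The product has a new six-membered ring made of O8, C6, C3, C7, C5 and C4, and the four-membered ring stays in place, fused to it.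

Now the forecast. The forecaster reasoned that the aldehyde would be only weakly activated. It reasoned that the medium would offer no stabilization of the developing polarization. The forecaster inferred its barrier from those two points. The forecaster judged that the carbonyl carbon would be the electrophilic end of partner B. It expected C3-C6 to be the more advanced bond at the transition state and C4-O8 to be distinctly longer. The forecaster concluded that the transition state would be central, with both bonds partly formed and neither especially advanced.

On to the calculation, starting from the geometry. The saddle point connecting the two sides has a single imaginary frequency of 518i cm-1. For the new carbon-carbon bond, the optimised structure has a C3-C6 distance of 2.08 Å at the transition state, next to a C3-C6 distance of 1.55 Å at the product end of the path. The blind forecast of 2.05 Å for C3-C6 at the transition state is 0.03 Å shorter than the calculated value and counts as a hit.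

The new carbon-oxygen bond comes out with a C4-O8 distance of 1.93 Å, next to a C4-O8 distance of 1.42 Å at the product end of the path. The blind forecast of 2.30 Å for C4-O8 at the transition state is 0.37 Å longer than the calculated value. The guess that C4-O8 would be distinctly longer than C3-C6 does not hold: it is the shorter of the two.

For the bonding itself, the bond orders are of Wiberg's kind, in the IAO basis and the charges are IAO charges, at B3LYP-D3(BJ)/def2-SVP. The bond order of C3-C6 at the transition state, 0.48, and that of C4-O8, 0.44, are about the same. C3-C6 stands at 49% of its change in bond order at the transition state, and C4-O8 stands at 45% of its change in bond order. The two forming bonds have made 47% of their change in bond order on average. The optimised structure also carries a synchronicity of 0.96 at the transition state. In the old framework of partner A, the saddle point has a C7-C5 bond order of 1.39 at the transition state, a C3-C7 bond order of 1.37 and a C5-C4 bond order of 1.39. The aldehyde's own bond stands at a C6-O8 bond order of 1.37. Charge has moved between the molecules by this point: partner A has given up 0.25 e of charge at the transition state, and partner B has taken up 0.25 e of charge at the transition state. Along the path the bonds change in one stage. Along the path C3-C6 and C4-O8 change together. The blind forecast that the transition state would be central holds: this is a central transition state.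

Energies last, and a convention for them: here the level is ωB97M-V/def2-TZVP//B3LYP-D3(BJ)/def2-SVP in the gas phase, energies are told in electronic energy and a barrier is measured from the separated molecules, save where something else is named. This step's numbers are for its exo transition state, which lies above the endo one. Across the whole step the calculation has a reaction energy of -22.7 kcal/mol at ωB97M-V/def2-TZVP//B3LYP-D3(BJ)/def2-SVP in the gas phase, in electronic energy, between the separate, relaxed molecules of the two sides. For the climb, begin with what it costs to bring the molecules into shape. The electronic distortion energy of partner A at B3LYP-D3(BJ)/def2-SVP in the gas phase, 28.3 kcal/mol, is larger than that of partner B, 15.2 kcal/mol. The 28.3 kcal/mol of electronic energy to distort partner A, the 15.2 kcal/mol of electronic energy to distort partner B and the electronic interaction energy of -23.9 kcal/mol between them add up to the barrier of 19.6 kcal/mol in electronic energy above the separated molecules at B3LYP-D3(BJ)/def2-SVP in the gas phase. The headline figure for the step is a 24.9 kcal/mol barrier at ωB97M-V/def2-TZVP//B3LYP-D3(BJ)/def2-SVP in the gas phase, in electronic energy, above the separated molecules. The blind forecast of 28.0 kcal/mol for the barrier in electronic energy above the separated molecules at ωB97M-V/def2-TZVP//B3LYP-D3(BJ)/def2-SVP in the gas phase lies 3.1 kcal/mol over the calculated value.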